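`C[n:9]1[n:5][n:8][c:4](-c2ccc(-c3ccc(Br)cc3)o2)[n:3]1`

A methyl group sits on N9 and a furan ring sits on C4 in the step as drawn: `C[n:9]1[n:5][n:8][c:4](-c2ccc(-c3ccc(Br)cc3)o2)[n:3]1>>C[N-:9][N+:3]#[C:4]c1ccc(-c2ccc(Br)cc2)o1.[N:5]#[N:8]`. As drawn, from left to right, this step is a loss of dinitrogen from a 2-substituted tetrazole to a nitrile imine. The reactant, `C[n:9]1[n:5][n:8][c:4](-c2ccc(-c3ccc(Br)cc3)o2)[n:3]1`, is a five-membered ring of four nitrogens and one carbon, linked in the order N9, N5, N8, C4, N3, with N3 bonded to N9 to close the ring. N3, N5 and N8 carry no substituent. C4 is bonded to a furan carbon next to the furan oxygen. The furan carbon on the other side of that oxygen carries a phenyl ring, and this phenyl ring has a bromine opposite its link to the furan. Two separate molecules stand on the product side. One is `[N:5]#[N:8]`, dinitrogen, made of N5 and N8. The other is `C[N-:9][N+:3]#[C:4]c1ccc(-c2ccc(Br)cc2)o1`, with an open chain of N9, N3 and C4. In it N9 bears the methyl group and a formal negative charge, N3 bears a formal positive charge and has N9 and C4 as its two neighbours, and C4 bears the furan ring. Two bonds of the ring are gone on the product side: C4-N8 and N9-N5. No new bond joins two atoms that stood apart in the reactant. C4-N3 is a ring bond in the reactant and a triple bond in the nitrile imine. N5-N8 is a ring bond in the reactant and the triple bond of dinitrogen. Electronic energies in the gas phase are used throughout; the geometries come from B3LYP-D3(BJ)/def2-SVP and stay the same at both levels; a reaction energy is the difference between the separate, relaxed molecules of the two sides. From B3LYP-D3(BJ)/def2-SVP to B3LYP-D3(BJ)/def2-TZVP this step's reaction energy goes from 24.3 kcal/mol to 17.1 kcal/mol; that is a shift of -7.2 kcal/mol. In this class, with 274 steps counted, the same change of level shifts the reaction energy by -7.1 kcal/mol in the median, by -7.6 kcal/mol to -6.4 kcal/mol in eight of ten; this step is among those counted and lies inside that span. As to a further step of the class, the estimate of the reaction energy at B3LYP-D3(BJ)/def2-TZVP is the value at B3LYP-D3(BJ)/def2-SVP less 7.1 kcal/mol, with a margin of 0.7 kcal/mol, as far as that span reaches from the median; the margin is on the shift between the two levels alone, not on how accurate either level is. Applied to this step, the rule turns 24.3 kcal/mol into 17.2 kcal/mol (less 7.1 kcal/mol); the value computed at B3LYP-D3(BJ)/def2-TZVP is 17.1 kcal/mol, 0.1 kcal/mol away, inside the margin.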